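Question: which bonds change in this step, between which atoms, and what stands at those atoms as drawn?

In `CO[C@:8]1(C(C)(C)C)[CH:2]=[CH:7][C:1]1=O>>CO/[C:8](C(C)(C)C)=[CH:2]/[CH:7]=[C:1]=O`, a methoxy group and a tert-butyl group sit on C8, C1 carries the carbonyl oxygen, and C2 and C7 each bear one hydrogen. The step drawn here, read from left to right, is an electrocyclic ring opening of a cyclobutenone to a vinylketene. The molecule on the left is a ring of four carbon atoms holding a ketone and one carbon-carbon double bond. C8 is its stereocentre, drawn with one configuration, and is bonded to C1 on one side and to C2 on the other. The molecule on the right is an open chain of the same four carbons, ending in a ketene group. The single bond C1-C8 breaks, and C1 and C8 become the two ends of the chain. C2-C8 rises to a double bond, with the methoxy and tert-butyl groups at its C8 end. C7-C2 drops to a single bond. C1-C7 rises to a double bond, and C1 now stands between two double bonds, one to C7 and one to oxygen. Across C2-C8 the methoxy group and C7 stand trans as drawn, and the right-hand side has lost the stereocentre at C8.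

The comparison is of electronic energies in the gas phase; by reaction energy is meant the difference between the reactant and the product, each at its lowest located minimum; one set of geometries, optimised at B3LYP-D3(BJ)/def2-SVP, serves both levels. From M06-2X/def2-TZVP to ωB97M-V/def2-TZVP this step's reaction energy goes from -3.0 kcal/mol to 0.2 kcal/mol: the reaction energy shifts by +3.2 kcal/mol; so the reaction energy changes sign with the level. Among the 919 steps counted for this class, the median shift is +2.5 kcal/mol, with eight of ten between +2.0 kcal/mol and +3.1 kcal/mol; this step, one of those counted, lies over that span. As to a further step of the class, the reaction energy at ωB97M-V/def2-TZVP is estimated as the one at M06-2X/def2-TZVP plus 2.5 kcal/mol, give or take 0.6 kcal/mol, that span's farthest reach from its median; the margin tells how well the one level can stand in for the other in this class, not how accurate either is. Applied to this step, the rule turns -3.0 kcal/mol into -0.5 kcal/mol (plus 2.5 kcal/mol), where ωB97M-V/def2-TZVP gives 0.2 kcal/mol; 0.7 kcal/mol apart, outside the margin.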